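The bonds to make and break are named by the labels in `CC(=O)O[B:2](OC(C)=O)[CH2:6][C:7](C)=[O:1]>>CC(=O)O[B:2](OC(C)=O)[O:1][C:7](C)=[CH2:6]`: B2-O1 has to be made and B2-C6 has to be broken. As drawn, from left to right, this step is a 1,3-shift of boron from carbon to oxygen in an alpha-boryl ketone.

The reactant, `C[C:7](=[O:1])[CH2:6][B:2](OC(C)=O)OC(C)=O`, is acetone with boron on one of its methyl carbons. C6 is a methylene carbon joined to B2 on one side and to the carbonyl carbon C7 on the other, and it carries two hydrogens. C7 bears O1 through a double bond, C6 through a single bond, and a methyl group. O1 is bonded to C7 alone in the reactant. B2 bears three groups as drawn: C6 and two acetate groups, each attached to boron through one of its oxygens. The molecule carries no formal charge, and neither side of the reaction holds a ring as drawn.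

Two further bonds change along with the two already named. C6-C7 rises to a double bond, and C7-O1 drops to a single bond. The two acetate groups, the methyl group on C7 and the two hydrogens on C6 stay where they are, and both sides contain the same atoms.

The product, `[CH2:6]=[C:7](C)[O:1][B:2](OC(C)=O)OC(C)=O`, is new in three respects: O1 now links C7 to B2, C6 is a terminal methylene end double-bonded to C7, and boron bears three oxygens and no carbon.

Electronic energies in the gas phase, barriers from the reactant at its lowest located minimum; both levels on geometries from B3LYP-D3(BJ)/def2-SVP. At B3LYP-D3(BJ)/def2-SVP this step's barrier is 15.4 kcal/mol, at ωB97M-V/def2-TZVP 14.4 kcal/mol: a move by -1.0 kcal/mol. Of its class 50 steps are computed alike: for them that move has a median of -1.9 kcal/mol, and eight of ten lie between -2.9 kcal/mol and -0.8 kcal/mol: this step lies inside that span. In eight of ten or more of these steps the class's median, added to the barrier at B3LYP-D3(BJ)/def2-SVP, gave the barrier at ωB97M-V/def2-TZVP to within 1.1 kcal/mol: on a next step of the class computed alike allow for that much. This step's own sum, 13.5 kcal/mol, misses its barrier at ωB97M-V/def2-TZVP by 0.9 kcal/mol: within the allowance; without the median added the miss is 1.0 kcal/mol; this step is one of the 50 steps counted.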